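Start with the drawing, `Cl[C:8]#[N+:1][N-:7]c1ccccc1.CO[C:5]#[CH:4]>>CO[c:5]1[c:8](Cl)[n:1][n:7](-c2ccccc2)[cH:4]1`, and ask what sits on each reacting atom. Chlorine sits on C8, the phenyl group sits on N7, and C4 carries one hydrogen. C5 carries the methoxy group, with its oxygen bonded straight to C5. Now the second reaction, `Cl[C:8]#[N+:1][N-:7]c1ccccc1.OC[C:5]#[CH:4]>>OC[c:5]1[c:8](Cl)[n:1][n:7](-c2ccccc2)[cH:4]1`. What is changed? One group alone: C5 now carries hydroxymethyl, with a methylene carbon between C5 and the oxygen. You now have both reactions in front of you. In each, two bonds form, C8-C5 and N7-C4. The varied group therefore sits on an atom that gains a bond.

What would you expect from these structures? The forecaster reasoned that the methoxy oxygen would donate strongly into the triple bond and leave C5 electron-poor. It reasoned that C8 should seek the nucleophilic end of the alkyne, and that C4 would be that end. The forecaster thought that pairing C8 with C5 would be the mismatched orientation for the methoxy member. The hydroxymethyl group was thought to be nearly neutral, so the same orientation should cost that member little. The forecaster expected the hydroxymethyl member to have the lower barrier, and it guessed a definite gap between the two members.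

Energies are given in electronic energy at ωB97M-V/def2-TZVP//B3LYP-D3(BJ)/def2-SVP in the gas phase and a barrier is counted from the separated molecules, unless something else is named. The blind forecast that the hydroxymethyl member would have the lower barrier holds: the barrier in electronic energy above the separated molecules at ωB97M-V/def2-TZVP//B3LYP-D3(BJ)/def2-SVP in the gas phase for the methoxy member, 5.7 kcal/mol, is higher than that for the hydroxymethyl member, 4.3 kcal/mol. Now the gap itself. The blind forecast of 2.5 kcal/mol for the gap by which the hydroxymethyl member would lie below the other, both barriers taken in electronic energy above the separated molecules at ωB97M-V/def2-TZVP//B3LYP-D3(BJ)/def2-SVP in the gas phase, came out 1.1 kcal/mol too large, which counts as a hit. Read from member to member, the barrier in electronic energy above the separated molecules at ωB97M-V/def2-TZVP//B3LYP-D3(BJ)/def2-SVP in the gas phase of the methoxy member lies 1.4 kcal/mol above that of the hydroxymethyl member.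

Now look at each transition state, where the reacting atoms form a ring of five atoms. By bond order is meant the Wiberg bond order in the IAO basis, at B3LYP-D3(BJ)/def2-SVP. Which bond do you ask about? The one at the varied carbon is C8-C5, and its partner is N7-C4. At the transition state of the methoxy member, C8-C5 and N7-C4 are about equally far along, and C8-C5 and N7-C4 are about equally far along at the transition state of the hydroxymethyl member. Set the two members side by side: the two members are about the same in the mean share of their change in bond order that the two forming bonds have made, the share of its change in bond order that C8-C5 has made and the share of its change in bond order that N7-C4 has made, all at the transition state. How evenly do the bonds change? The synchronicity at the transition state of the methoxy member, 0.84, is smaller than that at the transition state of the hydroxymethyl member, 0.92. Where on the path do you find these saddle points? The transition state is early in both members. And where does the step end? The reaction energy in electronic energy between the separate, relaxed molecules of the two sides at ωB97M-V/def2-TZVP//B3LYP-D3(BJ)/def2-SVP in the gas phase for the methoxy member, -120.0 kcal/mol, is lower than that for the hydroxymethyl member, -117.7 kcal/mol. Finally, hold the two barriers against these: the barrier in electronic energy above the separated molecules at B3LYP-D3(BJ)/def2-SVP in the gas phase for the hydroxymethyl member, 0.4 kcal/mol, is lower than that for the methoxy member, 2.6 kcal/mol.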